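Start with what hangs on the ring in the drawing: `C[C:8]1(C)[C:5](=O)[O:3][C@H:9]1c1ccccc1F>>C[C:8](C)=[C:5]=O.Fc1ccccc1[CH:9]=[O:3]`. The step drawn here, read from left to right, is a [2+2] cycloreversion of a beta-lactone to a ketene and a carbonyl compound.

The reactant is a ring of four atoms, running C8, C5, O3, C9 and back to C8. C8 carries two methyl groups and no hydrogen. C5 is the carbonyl carbon of an ester: it holds an unlabelled oxygen outside the ring by a double bond, and it is joined to O3 inside the ring. C9 carries one hydrogen and a phenyl ring, and it is the one stereocentre in the drawing. That phenyl ring has a fluorine on the ring carbon next to the one attached to C9, which puts the fluorine three bonds away from C9.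

Two ring bonds break, C8-C9 and O3-C5, and these two share no atom. The other two ring bonds stay, and each rises to a double bond. C8-C5 becomes the carbon-carbon double bond of the ketene, `C[C:8](C)=[C:5]=O`, where C8 now bears its two methyl groups and the double bond, and C5 bears two double bonds, one to each neighbour. C9-O3 becomes the carbonyl of the aldehyde, `Fc1ccccc1[CH:9]=[O:3]`, where C9 now bears its hydrogen, the fluorinated phenyl ring and the double bond to O3, and is a stereocentre no longer. The phenyl ring and its fluorine take part in none of these bond changes.

Counted from the reactant at its lowest located minimum: electronic energies, gas phase, geometries from B3LYP-D3(BJ)/def2-SVP throughout. Between B3LYP/def2-SVP and B3LYP-D3(BJ)/def2-SVP this step's barrier moves by +0.5 kcal/mol: from 52.5 kcal/mol to 53.0 kcal/mol. Its class, 161 steps computed alike, has a median of -0.6 kcal/mol for that change, with eight of ten from -1.1 kcal/mol to 0.0 kcal/mol: this step lies over the upper end of that span. What to allow for on a next step of this class computed alike: 0.6 kcal/mol around the barrier at B3LYP/def2-SVP with the class's median added, as in eight of ten or more of these steps. On this step itself 52.5 kcal/mol with the median added gives 51.9 kcal/mol, 1.1 kcal/mol from the 53.0 kcal/mol at B3LYP-D3(BJ)/def2-SVP: outside that allowance. On the same geometries the more reliable ωB97M-V/def2-TZVP gives this step a barrier of 61.3 kcal/mol.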